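The first thought on seeing these structures went to charge: `c1ccc2[C@]3(C[C@@H]([N:6](C3)CCC[CH2:2][Br:8])CCCc3ccccc3)C(Nc2c1)=O>>C1[N+:6]2(C[C@]3(C(=O)Nc4c3cccc4)C[C@@H]2CCCc2ccccc2)[CH2:2]CC1.[Br-:8]`. The step is a displacement of bromide by an amine of the same chain, which closes a ring. The four-carbon chain on N6 ends in C2, which carries Br8. N6-C2 forms and C2-Br8 breaks. The reactant is neutral, and the products are a cation and a bromide anion.

The forecaster reasoned that charge separation in the gas phase would be costly. It thought this cost should dominate the barrier. The forecaster argued that nothing around the reacting atoms would shelter the developing charges, although bromide should stay close to the positive nitrogen and draw on that attraction. The forecaster judged that several features should ease the step: a fairly basic nitrogen, a good leaving group and an open primary carbon at C2. It reasoned that the tether would freeze only a few rotors. The forecaster assumed that the ring closure would keep the attack from being perfectly linear, and that this bend would add some cost. It expected the branched carbon beside N6 to add a little more. The forecaster concluded that these effects would balance at a single estimate for the barrier.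

The forecaster then reasoned that the costly charge separation would place the transition state toward the ion pair. It expected C2-Br8 to be heavily stretched and N6-C2 to be fairly well formed. The forecaster thought that ring constraints should favour a short forming distance.

The neural network potential OrbMol v2 produced both geometries and energies. Counting starts at the reactant-side minimum, with gas-phase free energy (low modes treated after Grimme, 1 atm and 298 K).

The step carries a 24.0 kcal/mol barrier, and the blind guess of 24.0 kcal/mol for the barrier turned out right to the printed digit. Its overall balance comes to a reaction energy of -6.8 kcal/mol between the two end minima, where the products remain together as an ion pair. The path was traced from a single initial conformer.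

Now the two changing bonds. Bond orders are of Wiberg's kind, computed with GFN2-xTB.

Take the bond to bromine. The reactant has C2-Br8 at 1.95 Å at the path's reactant end. The transition state shows a bond order of 0.55 for C2-Br8 in the transition structure. That same structure has C2-Br8 of length 2.49 Å in the transition structure, and the forecast of 2.52 Å for C2-Br8 lay 0.03 Å too long.

On the nitrogen side, the product has N6-C2 measuring 1.52 Å in the path's last minimum. The transition state carries a bond order of 0.33 for N6-C2 in the transition state. Its geometry gives N6-C2 measuring 2.02 Å at the saddle point, and the forecast of 2.05 Å for N6-C2 lay 0.03 Å too long. The potential imitates ωB97M-V with def2-TZVPD.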